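`Cl[c:3]1cccc([c:2]1[NH:7][C:4](=[O:6])[C:5]1=C(C)N2C(S1)=NCC2)Cl`

I start at the methyl group. It sits on a carbon of a five-membered ring that holds sulfur and a nitrogen. That ring shares an edge with a second five-membered ring. I step to C5, the next ring carbon, which is bonded to sulfur. C5 carries the carbonyl carbon C4. C4 holds O6 and N7. N7 holds H7 and C2, a benzene ring carbon with a chlorine-bearing carbon on each side. The moving part is C4-N7. The motion is a rotation around the carbon-nitrogen bond of an N-aryl amide. I name my source now. Both energies and geometries stem from OrbMol v2, which is a neural network potential.

The forecaster saw a secondary amide and reasoned that the barrier came mainly from breaking the overlap between the nitrogen lone pair and the carbonyl. The ortho chlorines, it judged, stood the aryl ring almost perpendicular to the amide plane, which left the lone pair largely with the carbonyl and kept the barrier above that of a flat anilide, though their inductive pull weakened donation a little. It then took the electron-rich alkene at C5, pushed by sulfur and the ring nitrogen, as a rival donor into the carbonyl that trimmed the barrier. A contact between sulfur and O6 seemed likely to stabilise the start and to survive the turn only in part. The end form, with the aryl ring beside the heterocycle and H7 next to O6, looked penalised by dipoles and by crowding from the methyl or sulfur side, softened only by the ring presenting its face. At the saddle point the forecaster pictured the nitrogen pyramidalising and the axis losing its partial double bond character and stretching.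

Now the calculation. The scale is gas-phase electronic energy, from the starting minimum. I read a climb of 10.7 kcal/mol to the saddle point. The barrier is that of one initial conformer. For the barrier the forecast was 16.0 kcal/mol, 5.3 kcal/mol too high. The second minimum sits 1.2 kcal/mol above the first. For the end minus the start the forecast came to 4.0 kcal/mol, 2.8 kcal/mol too high. That leaves a barrier of 9.5 kcal/mol for the way back. The potential approximates ωB97M-V with def2-TZVPD.

I turn to the geometry. C4-N7 runs from 1.39 Å before the turn to 1.45 Å in the transition structure and to 1.38 Å after the turn. The guess for the axis at the saddle point, 1.43 Å, lay 0.02 Å too short. The side of O6 is held by C2 before the turn and by H7 after the turn. The torsion O6-C4-N7-H7 goes from about 155° through 53° at the saddle to about 10°. At the saddle point the torsion O6-C4-N7-C2 comes to -81°; it is about 5° before the turn and about -165° after the turn. At the saddle point both groups on N7 lean toward O6, one on each face of the carbonyl plane. The sum of the three bond angles at N7 moves from 353° through about 345° at the transition state to 360°. C4-O6 is 1.22 Å before the turn, 1.21 Å in the transition structure and 1.22 Å after the turn. C4-C5 runs from 1.47 Å through 1.45 Å in the transition structure to 1.47 Å. The twist about N7-C2 (zero when flat) is about 65° before the turn, about 25° at the saddle and about 60° after the turn. The group joined through C5-C4 turns as well, and the group joined through N7-C2 turns as well. Only one of the two ways over the top was followed.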